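`COC(=O)[N-:7]/[N+:3](C)=[N:5]/C.CC(=O)O[CH:4]=[CH2:6]>>COC(=O)[N:7]1[N:3](C)[N:5](C)[C@@H:4](OC(C)=O)[CH2:6]1`

`CC(=O)[N-:7]/[N+:3](C)=[N:5]/C.CC(=O)O[CH:4]=[CH2:6]>>CC(=O)O[C@H:4]1[N:5](C)[N:3](C)[N:7](C(C)=O)[CH2:6]1`

Read from left to right, both reactions drawn here are of one class: each is a 1,3-dipolar cycloaddition of an azimine to an alkene.

Same in both: the alkene is vinyl acetate, with C4 as the carbon carrying the acetoxy group and C6 as the methylene end. The dipole in both is a chain of three nitrogens, N5, N3 and N7. N5 carries a methyl group and is drawn with a double bond to N3. N3 carries a methyl group as well, plus the formal positive charge. N7 carries the formal negative charge.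

The bond changes are shared too. Two bonds form, N5-C4 and N7-C6, and none breaks as drawn. N5-N3 drops to a single bond, and C4-C6 drops to a single bond.

The one group that changes sits directly on N7, an atom that gains a bond in the cycloaddition. In the methoxycarbonyl member, N7 bears a carbonyl carbon with a methoxy group on it. In the acetyl member, N7 bears a carbonyl carbon with a methyl group on it.

Each product is a neutral, saturated five-membered ring running N7, N3, N5, C4, C6 and back to N7. Its three nitrogens sit in a row, with methyl groups on N3 and N5, the acetoxy group on C4, and the varied group still on N7.

The level B3LYP-D3(BJ)/def2-SVP and the gas phase apply to every barrier here; one set of geometries, from B3LYP-D3(BJ)/def2-SVP, serves both kinds of energy, and the harmonic frequencies come from there too; the two barriers have the same kind of zero: the separated molecules; two barriers that lie 1.0 kcal/mol or less apart count as too close to call; for the free energies every molecule counts as an ideal gas at 1 atm and 298.15 K; from two separated molecules a barrier in free energy also counts the free motion that is lost when the two move as one at the saddle point, which the electronic energy leaves out.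

For the methoxycarbonyl member the barrier in electronic energy is 2.3 kcal/mol, for the acetyl member it is 3.4 kcal/mol: the two lie 1.1 kcal/mol apart, and the methoxycarbonyl member has the lower barrier.

In free energy one finds a barrier of 18.0 kcal/mol for the methoxycarbonyl member and of 20.2 kcal/mol for the acetyl member; between the two lies a gap of 2.2 kcal/mol, the methoxycarbonyl member being the lower.

The change from electronic energy to free energy moves the methoxycarbonyl member's barrier by +15.7 kcal/mol and the acetyl member's by +16.8 kcal/mol; with its sign, as the acetyl member's barrier less the methoxycarbonyl member's, the gap reads +1.1 kcal/mol and then +2.2 kcal/mol: a move of 1.1 kcal/mol.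

Taking the counted pairs of the class together, 189 pairs of 162 reactions, barriers move by 15.6 kcal/mol in the median, gaps by 0.5 kcal/mol, each taken without its sign; in eight of ten pairs the gap moves by 1.0 kcal/mol at most; counted over the 117 pairs whose gap is called in electronic energy: the same order in free energy in 98, the other order in none, too close to call in 19; this pair is one of those counted.

With a further pair of the class in view, take the gap in electronic energy as the estimate of the gap in free energy, usually to within 1.0 kcal/mol; a barrier by itself moves by 15.6 kcal/mol in the median, at least twice as far as a gap (0.5 kcal/mol); these numbers leave aside how near the harmonic treatment comes to the truth.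

This pair's own move of the gap, 1.1 kcal/mol, lies beyond the 1.0 kcal/mol that covers eight cases of ten; and the order stands: the lower barrier is the methoxycarbonyl member's in electronic energy and in free energy.

How often such an estimate holds was counted on some computed cases of the class; for further cases it may hold less often.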